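The reaction as drawn: `n1c2ccc(cc2c(c[c:6]1[Cl:9])Oc1cc2oc(=O)cc(c2cc1)C)Br.c1ccc[n-:1]1>>c1cc[n:1](c1)-[c:6]1nc2ccc(cc2c(Oc2ccc3c(c2)oc(=O)cc3C)c1)Br.[Cl-:9]`.

The forecaster thought at once of the ring nitrogen beside C6. That nitrogen was expected to be the main activator and to take up the negative charge of the addition. What happens here is an attack by an anionic nucleophile at an aromatic carbon that carries a halogen.

How strong is the attacker? The forecaster judged the pyrrolide a poor nucleophile for an anion because its charge would be spread over the aromatic ring. The forecaster reasoned that its in-plane lone pair would be available for attack, but that bond formation would gain less than with a localized anion.

What of the leaving group? Chloride should be a good one, and an addition intermediate should be shallow or absent. The forecaster pictured a single transition state.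

How high should the barrier be? The forecaster assumed that the partners would begin bound by ion-dipole attraction and by contacts with ring hydrogens. That binding would have to be partly given up at the ring face, and the barrier should reflect that cost. The coumarin unit and the bromine were expected to help an anionic transition state in the gas phase through polarizability and mild withdrawal.

How far should the two bonds have changed? The stabilized nucleophile should give a transition state fairly advanced in forming C6-N1, and that bond should remain clearly longer than in the product. C6-Cl9 was expected to be stretched as well.

Now the calculation. The source of geometries and energies is OrbMol v2, which is a neural network potential. The scale is gas-phase electronic energy, from the two partners' complex.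

The height comes first. Attack at C6 meets a barrier that comes to 8.1 kcal/mol. The blind guess of 17.0 kcal/mol for the barrier ended up 8.9 kcal/mol too high. The whole step comes with a reaction energy of -41.4 kcal/mol between the minima at either end, the products staying together as one complex. The start is one located arrangement of the partners, in one conformer, which need not be the lowest.

What does the saddle point look like? GFN2-xTB provided charges and Wiberg bond orders. The calculation finds C6-N1 with a bond order of 0.37 at the saddle point and C6-Cl9 with a bond order of 0.92.

The new bond comes next. The optimised structures give C6-N1 at 1.40 Å at the product end and C6-N1 at 2.03 Å at the transition state. The forecast of 1.85 Å for C6-N1 proved 0.18 Å too short.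

Now the bond to chlorine. The computed geometries have C6-Cl9 measuring 1.75 Å at the reactant end of the path and C6-Cl9 at 1.78 Å at the transition state. The forecast of 2.10 Å for C6-Cl9 was 0.32 Å too long. The potential was trained to match ωB97M-V/def2-TZVPD. One shift fitted to DFT on like steps lowered the energy of the saddle point by three tenths of a kcal/mol.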